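Notes to self, reading the drawing before anything else: `[c:9]1c(OC[CH:8]=[CH2:5])c(C(O)=O)ccc1Oc1c2c(cccc2)nc(CN2CCC(n3cc(C)c([nH]c3=O)=O)CC2)c1>>c12nc(cc(c2cccc1)Oc1[c:9]2c(OC[CH:8][CH2:5]2)c(C(=O)O)cc1)CN1CCC(CC1)n1c(=O)[nH]c(=O)c(c1)C`. In the reactant, C9 is the aromatic carbon that carries the radical centre, and it bears no hydrogen. One ring neighbour of C9 carries the allyloxy oxygen, and the other carries the aryloxy oxygen that links this ring to the quinoline. The carboxylic acid group sits on the ring carbon at the other side of the allyloxy carbon. Out along the allyl chain come the oxygen, a methylene group, then C8 with its one hydrogen, doubly bonded to the terminal methylene carbon C5.

What has to change? C5-C9 forms. C5-C8 becomes a single bond. No bond breaks as drawn, and in the product the radical centre is on C8. Counting round the new ring of the product gives six atoms, one of them oxygen and two of them shared with the benzene ring. This is a six-membered ring closure by an aryl radical onto an allyl group.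

Open questions: how far apart are C5 and C9 in the transition structure, and what has become of the double bond there? The transition state has C5-C9 of length 2.34 Å at the transition state and a C5-C8 distance of 1.34 Å in the transition structure. For comparison, the alkene shows C5-C8 at 1.32 Å at the path's start. The ring-closed side shows C5-C9 at 1.51 Å at the path's end and a C5-C8 distance of 1.48 Å at the path's product end.

Now the energies. For these, the zero is the minimum at the start of the path, with gas-phase electronic energy. Geometries and energies were produced by OrbMol v2, which is a neural network potential. How high is the climb? This step has a 6.6 kcal/mol barrier. And where does it come out? The computation finds a reaction energy that comes to -40.2 kcal/mol between the path's two minima. The path was followed from a single starting conformer. The potential approximates ωB97M-V with def2-TZVPD.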